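Right, eyes on the reactant of the methyl member, `CC1(C)C[C@H:5]2[N:3]=[N:9][C@:6]1(C)[N:7]=[N:8]2`. What sits on the reacting atoms? C5 carries one hydrogen, C6 carries a methyl group, and the four nitrogens N3, N9, N7 and N8 carry nothing beyond their ring bonds. These atoms belong to a bicyclic frame. C5 and C6 are its two bridgeheads, and three bridges run between them. One bridge is made of N3 and N9, with N3 on C5 and N9 on C6. A second is made of N8 and N7, with N8 on C5 and N7 on C6. The third is a two-carbon bridge: a methylene on C5 and a quaternary carbon on C6.

Now you can write the reaction for this member: `CC1(C)C[C@H:5]2[N:3]=[N:9][C@:6]1(C)[N:7]=[N:8]2>>CC1(C)C[CH:5]=[N:3][N:9]=[C:6]1C.[N:8]#[N:7]`. Which bonds change? In all five members C6-N7 breaks and N8-C5 breaks, and N7 and N8 leave as `N#N`. C6-N9 rises to a double bond, C5-N3 rises to a double bond, and N3-N9 drops to a single bond. The frame opens to a six-membered ring, here the one in `CC1=NN=CCC1(C)C`.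

What differs from member to member? Just one group, and it stands on the quaternary carbon, beside a methyl group that every member keeps. In the reactant `CCO[C@@]1(C)C[C@H:5]2[N:8]=[N:7][C@:6]1(C)[N:9]=[N:3]2` that group is ethoxy, in `CC1(C)C[C@H:5]2[N:3]=[N:9][C@:6]1(C)[N:7]=[N:8]2` it is methyl, and in `CS[C@@]1(C)C[C@H:5]2[N:8]=[N:7][C@:6]1(C)[N:9]=[N:3]2` it is methylthio. In `C[C@@]1(C=O)C[C@H:5]2[N:3]=[N:9][C@:6]1(C)[N:7]=[N:8]2` it is formyl, and in `C[C@]1([N+](=O)[O-])C[C@H:5]2[N:8]=[N:7][C@:6]1(C)[N:9]=[N:3]2` it is nitro. Count along the frame and you find that the quaternary carbon is bonded directly to C6 and reaches C5 through the methylene. The varied group therefore stands on none of the reacting atoms.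

You can sort the groups by the atom that ties them to the frame. Methyl and formyl are tied through carbon, ethoxy through oxygen, methylthio through sulfur and nitro through nitrogen. The nitro group is the one that carries formal charges, a plus on nitrogen and a minus on oxygen. So here are the open questions. How high is each barrier? What else changes from one member to the next? Does the breaking bond at C6, the bridgehead beside the varied group, run ahead of the one at C5?

Energies come next, and you need the ground rules for them: the level is ωB97M-V/def2-TZVP//B3LYP-D3(BJ)/def2-SVP in the gas phase and the energies are given in electronic energy, unless something else is named; a barrier is counted from the reactant at its lowest located minimum.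

Start with the oxygen-tied group and the plain carbon-tied one. In the calculation, the barrier in electronic energy above the reactant at its lowest located minimum at ωB97M-V/def2-TZVP//B3LYP-D3(BJ)/def2-SVP in the gas phase for the ethoxy member, 11.7 kcal/mol, and that for the methyl member, 12.6 kcal/mol, are about the same. Now put the two remaining groups with multiple bonds to oxygen side by side. Here the calculation has it that the barrier in electronic energy above the reactant at its lowest located minimum at ωB97M-V/def2-TZVP//B3LYP-D3(BJ)/def2-SVP in the gas phase for the nitro member, 11.7 kcal/mol, is lower than that for the formyl member, 13.0 kcal/mol. That leaves the sulfur-tied group, for which you get a 12.0 kcal/mol barrier in electronic energy above the reactant at its lowest located minimum at ωB97M-V/def2-TZVP//B3LYP-D3(BJ)/def2-SVP in the gas phase for the methylthio member. How wide is the whole spread? The five barriers span a range of 1.3 kcal/mol between the lowest and the highest value of the barrier in electronic energy above the reactant at its lowest located minimum at ωB97M-V/def2-TZVP//B3LYP-D3(BJ)/def2-SVP in the gas phase in the series. A second set of barriers comes from the geometry calculations themselves, and those span a range of 1.2 kcal/mol between the lowest and the highest value of the barrier in electronic energy above the reactant at its lowest located minimum at B3LYP-D3(BJ)/def2-SVP in the gas phase in the series.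

Which other quantity should you set beside these barriers? Take one at a time, and begin with the energy of the whole reaction. In rising order of the reaction energy in electronic energy between the separate, relaxed molecules of the two sides at ωB97M-V/def2-TZVP//B3LYP-D3(BJ)/def2-SVP in the gas phase: the nitro member, -38.4 kcal/mol; the methylthio member, -37.3 kcal/mol; the ethoxy member, -36.1 kcal/mol, and the formyl member, -36.0 kcal/mol, and the methyl member, -35.9 kcal/mol, about the same.

Next, look at the bonds at the saddle point. You need one definition for that: by bond order is meant the Wiberg bond order in the IAO basis, at B3LYP-D3(BJ)/def2-SVP. Where on the way from reactant to products does the saddle point stand? The transition state is central in all five members.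

Now the question about the two bridgeheads. Take the nitro member: C6-N7 has covered 43% of the way to its product bond order at the transition state of the nitro member, and N8-C5 has covered 39% of the way to its product bond order. Its verdict reads like this: C6-N7 and N8-C5 are about equally far along at the transition state of the nitro member. What about the formyl member? There, C6-N7 has covered 43% of the way to its product bond order at the transition state of the formyl member, and N8-C5 has covered 40% of the way to its product bond order. For that member, too, the computed picture is plain: at the transition state of the formyl member, C6-N7 and N8-C5 are about equally far along. And the mean of the two bonds? For the nitro member, on average the two breaking bonds stand at 41% of their change in bond order at the transition state of the nitro member. For the methyl member, on average the two breaking bonds stand at 42% of their change in bond order at the transition state of the methyl member.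

One figure remains, the synchronicity, which tells you how evenly the bonds change. The optimised structures of the two groups tied through oxygen and sulfur have a synchronicity of 0.99 at the transition state of the ethoxy member and a synchronicity of 0.99 at the transition state of the methylthio member. The methyl group gives a synchronicity of 0.98 at the transition state of the methyl member. The formyl group gives a synchronicity of 0.96 at the transition state of the formyl member. The nitro group gives a synchronicity of 0.96 at the transition state of the nitro member.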